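Look at what sits around the reacting atoms in `C/[CH:4]=[N+:5](/C)[O-:7].c1cncc(C[C:6]#[CH:8])c1>>C[C@@H:4]1[N:5](C)[O:7][CH:8]=[C:6]1Cc1cccnc1`. On the left partner, C4 carries a methyl group and one hydrogen and is drawn double to N5. N5 carries a second methyl group and the positive charge, and O7 on N5 carries the negative charge. On the right partner, C8 is the end of the alkyne with its hydrogen, while C6 carries a methylene group joined to a pyridine ring. C4-C6 forms and O7-C8 forms. C4-N5 drops to a single bond, and C6-C8 is drawn triple on the left and double on the right. The product as drawn is a five-membered ring of C4, N5, O7, C8 and C6.

As drawn, from left to right, this step is a 1,3-dipolar cycloaddition of a nitrone to an alkyne.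

The forecaster reasoned that neither partner was activated, so the barrier should sit in the usual range for such additions. It thought an alkyne would demand a little more than an alkene, because the triple bond would have to bend out of line. The methyl group on C4 and the pyridylmethyl group on C6 should cost only a little as they approach. For the overall change, the forecaster reasoned that two pi bonds would be traded for two new single bonds. It expected a gain from closing the ring and from losing the charge separation. It mistook the oxygen-carbon bond at the enol-ether carbon, which is in fact a strong bond, for a weak one that should limit that gain. The step should still run strongly downhill, the forecaster concluded.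

For the numbers from here on, unless something else is named, barriers are counted from the separated molecules and given in electronic energy, in the gas phase, at ωB97M-V/def2-TZVP//B3LYP-D3(BJ)/def2-SVP. The calculation gives the step a barrier of 14.1 kcal/mol at ωB97M-V/def2-TZVP//B3LYP-D3(BJ)/def2-SVP in the gas phase, in electronic energy, above the separated molecules. The blind forecast of 15.0 kcal/mol for the barrier in electronic energy above the separated molecules at ωB97M-V/def2-TZVP//B3LYP-D3(BJ)/def2-SVP in the gas phase came out 0.9 kcal/mol too high, which counts as a hit.

A chemist wants to know what that number becomes once the molecules vibrate. Counting zero-point energy brings a barrier of 15.6 kcal/mol at ωB97M-V/def2-TZVP//B3LYP-D3(BJ)/def2-SVP in the gas phase, in electronic energy with zero-point energy, above the separated molecules.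

The enthalpy of activation is the heat it takes, at constant pressure, to bring the separated molecules up to the saddle point, with their vibrational and thermal energy counted in. On that scale the step shows a barrier of 14.9 kcal/mol at ωB97M-V/def2-TZVP//B3LYP-D3(BJ)/def2-SVP in the gas phase, in enthalpy, above the separated molecules.

Free energy comes next, and here the step stands at a barrier of 28.8 kcal/mol at ωB97M-V/def2-TZVP//B3LYP-D3(BJ)/def2-SVP in the gas phase, in free energy (harmonic, 1 atm), above the separated molecules. Treating the low modes differently brings a barrier of 29.6 kcal/mol at ωB97M-V/def2-TZVP//B3LYP-D3(BJ)/def2-SVP in the gas phase, in free energy (low modes after Grimme, 1 atm), above the separated molecules. A change of standard state, with the harmonic treatment, yields a barrier of 26.9 kcal/mol at ωB97M-V/def2-TZVP//B3LYP-D3(BJ)/def2-SVP in the gas phase, in free energy (harmonic, 1 M), above the separated molecules. The same standard state with the Grimme treatment yields a barrier of 27.7 kcal/mol at ωB97M-V/def2-TZVP//B3LYP-D3(BJ)/def2-SVP in the gas phase, in free energy (low modes after Grimme, 1 M), above the separated molecules.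

Where does the step lead? The molecules end at a reaction energy of -49.3 kcal/mol at ωB97M-V/def2-TZVP//B3LYP-D3(BJ)/def2-SVP in the gas phase, in electronic energy, between the separate, relaxed molecules of the two sides. The blind forecast of -44.0 kcal/mol for the reaction energy in electronic energy between the separate, relaxed molecules of the two sides at ωB97M-V/def2-TZVP//B3LYP-D3(BJ)/def2-SVP in the gas phase came out 5.3 kcal/mol too high. The path itself shows a reaction energy of -41.1 kcal/mol at ωB97M-V/def2-TZVP//B3LYP-D3(BJ)/def2-SVP in the gas phase, in electronic energy, between the minima at the two ends of the path. The geometry method shows a reaction energy of -38.9 kcal/mol at B3LYP-D3(BJ)/def2-SVP in the gas phase, in electronic energy, between the minima at the two ends of the path.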